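`CC1(C)C[C:6](=[O:3])c2ccc(-c3cccc(Cl)c3)cc21.[IrH+:5]<-1<-2<-3<-45(<-[NH2:1]CC[N:2]5S(C)(=O)=O)<-[cH]5[cH]1[cH]4[cH]3[cH-]52`

The five-membered ring of the ketone, its pair of methyl groups, its chlorophenyl group and the ethane chain between N1 and N2 stay intact on both sides of this step, drawn here for a chlorophenyl dimethylindanone and an iridium hydride complex: `CC1(C)C[C:6](=[O:3])c2ccc(-c3cccc(Cl)c3)cc21.[IrH+:5]<-1<-2<-3<-45(<-[NH2:1]CC[N:2]5S(C)(=O)=O)<-[cH]5[cH]1[cH]4[cH]3[cH-]52>>CC1(C)C[C@H:6]([OH:3])c2ccc(-c3cccc(Cl)c3)cc21.[Ir+:5]<-1<-2<-3<-45([NH:1]CC[N:2]5S(=O)(=O)C)<-[cH]5[cH]1[cH-]4[cH]2[cH]53`

What happens here is the reduction of a carbonyl group by an iridium hydride and the amine bound beside it. At the start Ir5 bears cyclopentadienyl and a mesylated ethylenediamine. H5 sits directly on Ir5, N1 holds H1 and a further hydrogen, and N2 holds the sulfonyl group. A neural network potential named OrbMol v2 provided both energies and geometries. The charges drawn on the metal and on its ring cancel, and the complex is neutral. The two molecules lie together as a single complex at the start and at the end. As the drawing has it, C6-H5 and O3-H1 form while Ir5-H5 and N1-H1 break. C6 begins as a carbonyl carbon and ends as a secondary alcohol carbon of one drawn configuration, while N1 ends as an amido nitrogen with a single hydrogen. The aromatic ring on C6 faces the ring ligand of Ir5, and the opposite arrangement was not computed.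

The forecaster was given the structures, the type of step, the method and a remark on the start, and no number. The forecaster took the start for a hydrogen-bonded pair, with H1 already engaged with O3, and looked for a single concerted, asynchronous saddle point in which H5 moved first and H1 followed. It mistakenly took positive charge to be developing on C6, though a carbonyl carbon gains electron density as hydride adds, and judged that the fused aromatic ring eased that charge, even as that ring's conjugation with the carbonyl was lost, and that the bare ring ligand left little crowding. Plain cyclopentadienyl, it reasoned, donated less than a fully methylated ring, which left the hydride less hydridic and the iridium-hydrogen bond strong. The mesyl group also lowered hydricity, yet it acidified H1 and helped proton delivery, and together these factors pointed to a barrier that was low but not negligible. On the product side it weighed an unsaturated amido centre, eased by donation from nitrogen and by the sulfonamide, against the cost of losing the strong metal hydride and the conjugation, and it settled on a mildly uphill step. From an uphill step the forecaster expected a somewhat late saddle point, with H5 well short of full cleavage from the metal.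

OrbMol v2 approximates ωB97M-V/def2-TZVPD; a small network trained at this level on similar steps corrected its electronic energies. Electronic energies include no zero-point energy, while a hydrogen moves in this step. Gas-phase electronic energy is meant, measured from the starting minimum. The step passes over a 27.4 kcal/mol barrier. The start is one located arrangement of the partners, in one conformer, which need not be the lowest. On the barrier the forecaster gave 10.0 kcal/mol, which is 17.4 kcal/mol too low. The second minimum sits 13.3 kcal/mol above the first, and the end minimum then faces a return barrier of 14.1 kcal/mol. The guess of 5.0 kcal/mol for end minus start lay 8.3 kcal/mol too low.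

The transfer of H5 and H1 can be followed atom by atom. At the saddle point the hydride lies nearer to carbon than to the metal but still bridges both, and the proton is on the move. Ir5-H5 goes from 1.59 Å at the start to 1.91 Å in the transition state, and N1-H1 moves from 1.02 Å at the start to 1.19 Å at the saddle. C6-H5 passes from 1.23 Å in the transition structure to 1.10 Å at the end, and at the end O3-H1 is 0.98 Å. At the saddle point the angle Ir5-H5-C6 comes to 149°. O3-C6 is 1.21 Å at the start, 1.32 Å at the transition state and 1.41 Å at the end. The diamine chelate stays on Ir5 in both drawings. At the start Ir5-N1 is 2.14 Å, at the saddle point 2.09 Å, at the end 1.98 Å, and Ir5-N2 goes from 2.09 Å at the start to 2.05 Å in the transition state and to 1.99 Å at the end. The forecast lengths stand against these values. On C6-H5 at the transition state the forecaster said 1.55 Å, which is 0.32 Å too long. On Ir5-H5 at the transition state the forecaster offered 1.74 Å, which is 0.17 Å too short. The saddle-point length of O3-H1 is left out, as the method fixes it less well. The remaining steps of the cycle were not calculated.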